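Start with the alkene, `CN(C)C(=O)[CH:5]=[C:8](C)C`: C5 carries one hydrogen and the dimethylamide group, and C8 carries two methyl groups. The other molecule, `[N-:7]=[N+:3]=[O:2]`, is a three-atom chain, N7, N3 and O2, with no groups on it. The step as drawn is `[N-:7]=[N+:3]=[O:2].CN(C)C(=O)[CH:5]=[C:8](C)C>>CN(C)C(=O)[C@H:5]1[N:7]=[N:3][O:2][C:8]1(C)C`. The step drawn here, read from left to right, is a 1,3-dipolar cycloaddition of nitrous oxide to an alkene.

Reading across the arrow, O2-C8 is a new bond and N7-C5 is a new bond. C8-C5 drops to a single bond, and O2-N3 drops to a single bond. The drawn product is a five-membered ring of C5, N7, N3, O2 and C8, with the dimethylamide group still on C5 and both methyl groups still on C8.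

When I pick up a barrier in a paper, I look for the level beside it. How high is the barrier here? How far does that number differ from one level to the next? And what does the reaction energy do across the same levels?

The saddle point and the minima on both sides were optimised at B3LYP-D3(BJ)/def2-SVP. At the saddle point the reacting atoms form a ring of five atoms, and the shape is s-cis: the carbonyl oxygen lies on the same side of its bond to C5 as the double bond C8-C5. Every other level below is a single point on those structures.

Unless the sentence names something else, read every energy as electronic energy at B3LYP-D3(BJ)/def2-SVP in the gas phase and every barrier as measured from the separated molecules. The structures' own level gives a 22.6 kcal/mol barrier in electronic energy above the separated molecules at B3LYP-D3(BJ)/def2-SVP in the gas phase. Across the whole step it gives a -6.2 kcal/mol reaction energy in electronic energy between the separate, relaxed molecules of the two sides at B3LYP-D3(BJ)/def2-SVP in the gas phase.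

Now the single points, one at a time, starting with the level whose name shares its stem with the geometry's level. This one gives a 27.4 kcal/mol barrier in electronic energy above the separated molecules at B3LYP/6-31G(d)//B3LYP-D3(BJ)/def2-SVP in the gas phase. For the whole step it gives a -3.1 kcal/mol reaction energy in electronic energy between the separate, relaxed molecules of the two sides at B3LYP/6-31G(d)//B3LYP-D3(BJ)/def2-SVP in the gas phase. Set against the starting level, in electronic energy in the gas phase, the change from B3LYP-D3(BJ)/def2-SVP to B3LYP/6-31G(d)//B3LYP-D3(BJ)/def2-SVP raises the barrier, counted from the separated molecules, by 4.8 kcal/mol.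

Two levels remain, and their names share a stem of their own. The first of the pair gives a 27.9 kcal/mol barrier in electronic energy above the separated molecules at ωB97X-D/6-311+G(d,p)//B3LYP-D3(BJ)/def2-SVP in the gas phase. Its figure for the whole step is a -9.3 kcal/mol reaction energy in electronic energy between the separate, relaxed molecules of the two sides at ωB97X-D/6-311+G(d,p)//B3LYP-D3(BJ)/def2-SVP in the gas phase. Against the starting level, in electronic energy in the gas phase, the change from B3LYP-D3(BJ)/def2-SVP to ωB97X-D/6-311+G(d,p)//B3LYP-D3(BJ)/def2-SVP raises the barrier, counted from the separated molecules, by 5.3 kcal/mol.

The remaining level gives a 27.8 kcal/mol barrier in electronic energy above the separated molecules at ωB97M-V/def2-TZVP//B3LYP-D3(BJ)/def2-SVP in the gas phase. Its figure for the whole step is a -10.5 kcal/mol reaction energy in electronic energy between the separate, relaxed molecules of the two sides at ωB97M-V/def2-TZVP//B3LYP-D3(BJ)/def2-SVP in the gas phase. Against the starting level, in electronic energy in the gas phase, the change from B3LYP-D3(BJ)/def2-SVP to ωB97M-V/def2-TZVP//B3LYP-D3(BJ)/def2-SVP raises the barrier, counted from the separated molecules, by 5.2 kcal/mol.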